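Five atoms make up the ring in which the bonds change at the saddle point of `C1CC1[C:8]#[N+:5][O-:2].CN(C)C(=O)[C:6]#[N:3]>>CN(C)C(=O)[c:6]1[o:2][n:5][c:8](C2CC2)[n:3]1`: C8, N5 and O2 from one molecule, C6 and N3 from the other. The step drawn here, read from left to right, is a 1,3-dipolar cycloaddition of a nitrile oxide to a cyano group.

On the left, `[O-:2][N+:5]#[C:8]C1CC1` carries a cyclopropyl group on C8. That carbon is drawn with a triple bond to N5, which holds a formal plus charge, and O2 holds a formal minus charge. The partner, `CN(C)C(=O)[C:6]#[N:3]`, has a dimethylamide group on C6, and C6 is drawn with a triple bond to N3. Two bonds form: C8-N3 closes one side of the ring and O2-C6 closes the other. That leaves `CN(C)C(=O)[c:6]1[n:3][c:8](C2CC2)[n:5][o:2]1`, a five-membered ring with the cyclopropyl group on C8 and the dimethylamide group on C6.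

For anyone planning this coupling, the figure to look up is the barrier, and a barrier is always a barrier at some level. The saddle point and the minima on both sides were optimised at B3LYP-D3(BJ)/def2-SVP. Every other level here is a single point on those structures. How high is the barrier at each level for this one saddle point? What happens to the reaction energy? And how far does each barrier sit from the figure at the geometry's own level?

Unless the sentence names something else, read every energy as electronic energy at B3LYP-D3(BJ)/def2-SVP in the gas phase and every barrier as measured from the separated molecules. Start with the level that supplied the structures, which gives a barrier that comes to 6.4 kcal/mol in electronic energy above the separated molecules at B3LYP-D3(BJ)/def2-SVP in the gas phase. With those structures left untouched, the first single point returns a barrier that comes to 11.5 kcal/mol in electronic energy above the separated molecules at B3LYP/6-31G(d)//B3LYP-D3(BJ)/def2-SVP in the gas phase. The second single point brings a barrier that comes to 9.8 kcal/mol in electronic energy above the separated molecules at M06-2X/6-31G(d)//B3LYP-D3(BJ)/def2-SVP in the gas phase. A third on those structures yields a barrier that comes to 13.1 kcal/mol in electronic energy above the separated molecules at M06-2X/def2-TZVP//B3LYP-D3(BJ)/def2-SVP in the gas phase. The last single point gives a barrier that comes to 10.2 kcal/mol in electronic energy above the separated molecules at ωB97X-D/def2-SVP//B3LYP-D3(BJ)/def2-SVP in the gas phase.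

Now the two ends of the step, product against starting molecules. The optimised structures give a reaction energy that comes to -56.0 kcal/mol in electronic energy between the separate, relaxed molecules of the two sides at B3LYP-D3(BJ)/def2-SVP in the gas phase. The first single point returns a reaction energy that comes to -52.9 kcal/mol in electronic energy between the separate, relaxed molecules of the two sides at B3LYP/6-31G(d)//B3LYP-D3(BJ)/def2-SVP in the gas phase. The second brings a reaction energy that comes to -63.3 kcal/mol in electronic energy between the separate, relaxed molecules of the two sides at M06-2X/6-31G(d)//B3LYP-D3(BJ)/def2-SVP in the gas phase. The third yields a reaction energy that comes to -56.3 kcal/mol in electronic energy between the separate, relaxed molecules of the two sides at M06-2X/def2-TZVP//B3LYP-D3(BJ)/def2-SVP in the gas phase. The last gives a reaction energy that comes to -62.3 kcal/mol in electronic energy between the separate, relaxed molecules of the two sides at ωB97X-D/def2-SVP//B3LYP-D3(BJ)/def2-SVP in the gas phase.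

That leaves the distance of each barrier from the geometry's own level, taken in the same order. For the first single point, set against B3LYP-D3(BJ)/def2-SVP, B3LYP/6-31G(d)//B3LYP-D3(BJ)/def2-SVP raises the barrier, counted from the separated molecules, by 5.1 kcal/mol; both barriers are in electronic energy in the gas phase. For the second, set against B3LYP-D3(BJ)/def2-SVP, M06-2X/6-31G(d)//B3LYP-D3(BJ)/def2-SVP raises the barrier, counted from the separated molecules, by 3.4 kcal/mol; both barriers are in electronic energy in the gas phase. For the third, set against B3LYP-D3(BJ)/def2-SVP, M06-2X/def2-TZVP//B3LYP-D3(BJ)/def2-SVP raises the barrier, counted from the separated molecules, by 6.7 kcal/mol; both barriers are in electronic energy in the gas phase. And for the last, set against B3LYP-D3(BJ)/def2-SVP, ωB97X-D/def2-SVP//B3LYP-D3(BJ)/def2-SVP raises the barrier, counted from the separated molecules, by 3.8 kcal/mol; both barriers are in electronic energy in the gas phase.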